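Start with what the forecaster could see: the structures of this step, the bonds that change, and the questions being asked. What it could not see was any number from the calculation. Here is the step, so you can look at it the same way: `c1(c(c2nc([cH:1][c:6]([O:5][C:2](C)([CH:3]=[CH2:4])C)n2n1)C)C#N)N1CCCC1>>CC1[C@@H:1]([CH2:4][CH:3]=[C:2](C)C)[C:6](n2c(N=1)c(C#N)c(N1CCCC1)n2)=[O:5]`.

What can you read off the drawing? In the reactant, O5 links ring carbon C6 to C2, and C2 bears two methyl groups and the vinyl group made of C3 and C4. C1 is the ring carbon next to C6, in a six-membered ring fused to a five-membered one. A cyano group and a pyrrolidine ring sit on the five-membered ring. Between the two sides, C2-O5 breaks and C4-C1 forms. In the product, C6 is a carbonyl carbon, C1 is saturated and carries the new chain, C3-C4 has dropped to a single bond, and C2 is doubly bonded to C3.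

As drawn, the step is a Claisen shift of an allyl aryl ether.

What would you reason from that alone? The forecaster reasoned that the two methyl groups should stabilize cationic character at C2 and weaken its bond to oxygen. The forecaster argued that the cyano group should help the electron-poor bicycle carry negative charge, so the ring oxygen should be a good leaving fragment. The forecaster judged that the strong carbonyl of the product should offset the dearomatization of the six-membered ring. The forecaster concluded that these features should lower the barrier.

And the geometry? The forecaster pictured a dissociative transition state, with a dimethylallyl cation paired with a heterocyclic enolate. The forecaster expected cleavage to outrun bond formation, with C2-O5 well stretched. C4-C1 should stay long, since the tertiary centre should leave early and the terminal carbon should attack only loosely.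

Now turn to the calculation.

The neural network potential OrbMol v2 supplied the structures and energies. Throughout, barriers count from the starting minimum, as gas-phase electronic energy.

How high is the climb? The calculation arrives at a 24.0 kcal/mol barrier. The blind forecast of 27.0 kcal/mol for the barrier lies 3.0 kcal/mol over the calculated value. The barrier rests on a single starting conformer.

And the step as a whole? Next comes a -8.2 kcal/mol reaction energy, between the path's two minima.

What does the saddle point look like? GFN2-xTB gave the bond orders, of Wiberg's kind. Around C6 you find C6-C1 with a bond order of 1.23 at the saddle and O5-C6 with a bond order of 1.48. The allyl unit has C3-C2 with a bond order of 1.36 and C4-C3 with a bond order of 1.56. The two bonds drawn as changing show C2-O5 with a bond order of 0.24 and C4-C1 with a bond order of 0.26.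

How long are those two bonds? For the bond that breaks, the optimised structures have a C2-O5 distance of 1.47 Å at the start of the path and C2-O5 at 2.13 Å at the saddle point. The forecast of 2.25 Å for C2-O5 is 0.12 Å longer than the calculated value.

For the bond that forms, the computed geometries show C4-C1 at 1.57 Å at the path's end and C4-C1 at 2.33 Å at the transition state. The guess of 2.50 Å for C4-C1 is 0.17 Å longer than the calculated value. The potential was built to copy ωB97M-V in def2-TZVPD. To agree with DFT on steps of this kind, the energy of the saddle point was lowered by three tenths of a kcal/mol.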